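`CC(C)/[CH:3]=[S+:4]/[O-:7].C[C:2](C)=[CH:1]C(F)F`

An isopropyl group and a hydrogen sit on C3 of the sulfine. C3 is doubly bonded to S4, which carries a formal positive charge and is singly bonded to O7, the atom with the formal negative charge. On the alkene, C2 carries two methyl groups, and C1 carries one hydrogen and the difluoromethyl group. The reaction as drawn is `CC(C)/[CH:3]=[S+:4]/[O-:7].C[C:2](C)=[CH:1]C(F)F>>CC(C)[C@H:3]1[S:4][O:7][C@H:1](C(F)F)[C:2]1(C)C`. The step drawn here, read from left to right, is a 1,3-dipolar cycloaddition of a sulfine (a thiocarbonyl oxide) to an alkene.

In the drawing, two bonds form: C3-C2 and O7-C1. Of the three atoms C3, S4 and O7, the two outer ones take up the new bonds, and S4 forms none. C3 pairs with C2, the alkene carbon with the two methyl groups, and O7 pairs with C1, the carbon with the difluoromethyl group. C3-S4 drops to a single bond, as does C2-C1, while S4-O7 is drawn as a single bond on both sides of the arrow.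

The product `CC(C)[C@H:3]1[S:4][O:7][C@H:1](C(F)F)[C:2]1(C)C` is a saturated ring of five atoms: one sulfur, one oxygen and three carbons. Around that ring, S4 stands between C3 and O7, O7 is joined to C1, and C1 to C2, which closes back on C3. The isopropyl group stays on C3, the difluoromethyl group on C1, and both methyl groups on C2.

Energies and distances along the way come from the calculation. As for the energies, energies are given in electronic energy at B3LYP-D3(BJ)/def2-SVP in the gas phase, unless something else is named, and a barrier is counted from the complex of the two partners. As for the bonds, by bond order is meant the Wiberg bond order in the IAO basis, by charge the IAO charge.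

How long are C3-C2 and O7-C1 on the climb? 27% into the stretch of the path in which the bonds change, the electronic energy at B3LYP-D3(BJ)/def2-SVP in the gas phase stands at 14.1 kcal/mol above the complex of the two partners; C3-C2 is 2.46 Å long (bond order 0.16), O7-C1 is 2.30 Å long (0.15).

Where does the transition state lie? The transition state comes at 48% of the stretch of the path in which the bonds change. Judged by how far the bond changes have come, the transition state is early.

How high does it stand? The calculation gives a barrier in electronic energy above the complex of the two partners at B3LYP-D3(BJ)/def2-SVP in the gas phase that comes to 18.2 kcal/mol. Beside it stands a barrier in electronic energy above the complex of the two partners at ωB97M-V/def2-TZVP//B3LYP-D3(BJ)/def2-SVP in the gas phase that comes to 26.9 kcal/mol. This transition state is exo, and its reacting atoms form a ring of five atoms. The path runs in one stage.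

How long are C3-C2 and O7-C1 beyond the saddle point? 75% into the stretch of the path in which the bonds change, the electronic energy at B3LYP-D3(BJ)/def2-SVP in the gas phase stands at 5.5 kcal/mol above the complex of the two partners; C3-C2 is 1.91 Å long (bond order 0.77), O7-C1 is 1.82 Å long (0.72).

The point at 75% of that stretch is not the path's end: its energy stands 36.2 kcal/mol above the minimum at the product end of the path. The step carries a reaction energy of -30.7 kcal/mol in electronic energy between the minima at the two ends of the path at B3LYP-D3(BJ)/def2-SVP in the gas phase. The def2-SVP basis is too small for the bonds of oxidised sulfur. B3LYP-D3(BJ)/def2-SVP puts this step's reaction energy too low: on the same geometries ωB97M-V/def2-TZVP gives -25.0 kcal/mol.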